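Which bonds are new and which are gone between the two sides of `C[Si](C)(C)O[C:7]1=[CH:5][CH2:1]O[CH2:8]1>>C[Si](C)(C)O[c:7]1[cH:5][cH:1]o[cH:8]1.[H][H]`?

The step drawn here, read from left to right, is a loss of dihydrogen from a five-membered ring (a 1,4-elimination across the ring).

The ring oxygen stands between the two reacting atoms, C1 and C8, and each of these carbons is drawn as a methylene group carrying one of the departing hydrogens, H1 on C1 and H8 on C8. The trimethylsilyloxy group sits on C7, the ring carbon next to C8, and C5, the ring carbon next to C1, bears one hydrogen. The single molecule on the left is a dihydrofuran, a ring with one oxygen and one carbon-carbon double bond, C5-C7, which joins the carbon with the trimethylsilyloxy group to the carbon with the hydrogen. The right side holds two molecules: a furan bearing the trimethylsilyloxy group on C7, and dihydrogen. The C1-H1 bond breaks and the C8-H8 bond breaks. H1-H8 is the one new bond. C1 and C8 share no bond, so H1 and H8 start on separate carbons and end in a molecule of their own. Each of C1 and C8 ends with one hydrogen. In the ring, C1-C5 rises to a double bond, C7-C8 rises to a double bond, and C5-C7 drops to a single bond.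

For both reaction energies the reactant side's energy is taken off the product side's: a difference between the separate, relaxed molecules of the two sides; the geometries, the harmonic frequencies and the energies all come from one level, B3LYP-D3(BJ)/def2-SVP in the gas phase; throughout this class one molecule becomes two; 298.15 K, every species an ideal gas at 1 atm. The electronic reaction energy of this step, 17.3 kcal/mol, becomes 2.6 kcal/mol in free energy: the correction amounts to -14.7 kcal/mol. By itself the entropy term is -8.5 kcal/mol: each of the two products has translation and rotation of its own, where the one reactant had a single share; the remaining -6.2 kcal/mol of the correction comes from zero-point energy and thermal enthalpy. Across all classes, over 8,144 computed steps in which one molecule becomes two (none larger than 24 non-hydrogen atoms), the median of the corrections is -15.1 kcal/mol and four in five fall between -17.1 kcal/mol and -13.3 kcal/mol; a step of an unknown class can go by this: take 15.1 kcal/mol off its electronic reaction energy, give or take 2.0 kcal/mol. The margin is too narrow for some kinds of splitting, though, which take off about 18 kcal/mol. In this one class 210 steps are counted: median correction -14.7 kcal/mol, four fifths of them between -15.8 kcal/mol and -14.0 kcal/mol; this step lies inside that range. Knowing the class sharpens the estimate: take 14.7 kcal/mol off the electronic reaction energy of a further step to reach the one in free energy, margin 1.1 kcal/mol, that range's farthest reach from its median; what the margin covers is the correction's spread, not the error of a reaction energy. On this step, by the count of molecules alone, 17.3 kcal/mol less 15.1 kcal/mol gives 2.2 kcal/mol, 0.4 kcal/mol from the computed 2.6 kcal/mol: inside the count's margin of 2.0 kcal/mol. The class's rule on this step: 17.3 kcal/mol less 14.7 kcal/mol gives 2.6 kcal/mol, which is the computed value to the tenth; the nearer estimate is the class's.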